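The nitrile oxide `[CH:9]#[N+:4][O-:2]` carries only a hydrogen on C9. C9 is joined to N4, and N4 to the terminal oxygen O2. As drawn, N4 has a formal positive charge and O2 a formal negative one. The alkene `O=C(c1ccco1)[CH:8]=[CH2:5]` offers two carbons. C5 is a methylene end with nothing on it, while C8 bears the acyl group, whose carbonyl carbon is joined to a furan ring.

In which two ways can these molecules join? Each way forms two new bonds and closes a five-membered ring of C5, C8, C9, N4 and O2. On the substituted carbon at oxygen path, `[CH:9]#[N+:4][O-:2].O=C(c1ccco1)[CH:8]=[CH2:5]>>O=C(c1ccco1)[C@H:8]1[O:2][N:4]=[CH:9][CH2:5]1`, C9-C5 forms and O2-C8 forms. The acyl-bearing C8 then sits next to O2 in the ring, with the methylene C5 between C8 and C9. On the substituted carbon at carbon path, `[CH:9]#[N+:4][O-:2].O=C(c1ccco1)[CH:8]=[CH2:5]>>O=C(c1ccco1)[C@H:8]1[CH:9]=[N:4][O:2][CH2:5]1`, C9-C8 forms and O2-C5 forms. There the acyl-bearing C8 sits next to C9, with the methylene C5 between C8 and O2. In both products, C5-C8 drops to a single bond and C9-N4 drops to a double bond.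

What should the structures alone suggest? The forecaster reasoned that the acyl group would pull electron density out of the vinyl group and leave C5 electron-poor. It reasoned that O2 would be the nucleophilic end of the dipole and C9 the more electrophilic end. The forecaster argued that the largest orbital lobes should lie at C9 and C5, and that these two atoms would bond. It thought that O2 would then close onto C8 next to the acyl group. The forecaster expected that the alternative would cost repulsion with the carbonyl oxygen once C9 reached C8. The forecaster expected that the path with C8 bonded to oxygen would have the lower barrier. It also judged that the bare dipole would remove much of the difference between the paths, and that the electronic preferences would partly cancel. The forecaster guessed a figure for the gap between the two barriers.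

Energies are given in electronic energy at ωB97M-V/def2-TZVP//B3LYP-D3(BJ)/def2-SVP in the gas phase, unless something else is named, and a barrier is counted from the separated molecules. As to the two barriers, the blind forecast that the substituted carbon at oxygen path would have the lower barrier holds: the barrier in electronic energy above the separated molecules at ωB97M-V/def2-TZVP//B3LYP-D3(BJ)/def2-SVP in the gas phase on the substituted carbon at oxygen path, 10.5 kcal/mol, is lower than that on the substituted carbon at carbon path, 12.1 kcal/mol. The blind forecast of 1.5 kcal/mol for the gap by which the substituted carbon at oxygen path would lie below the other, both barriers taken in electronic energy above the separated molecules at ωB97M-V/def2-TZVP//B3LYP-D3(BJ)/def2-SVP in the gas phase, came out 0.1 kcal/mol too small, which counts as a hit.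

What do the two saddle points look like? At both transition states the reacting atoms form a ring of five atoms, and the carbonyl group is s-cis to the reacting C5-C8 double bond. Bond orders are Wiberg bond orders in the IAO basis, at B3LYP-D3(BJ)/def2-SVP. One saddle point has 2.15 Å for C9-C5 and 2.48 Å for O2-C8 at the transition state of the substituted carbon at oxygen path. In bond order, C9-C5 stands at 32% of its change in bond order, and O2-C8 stands at 18% of its change in bond order.

The other saddle point has 2.23 Å for C9-C8 and 2.24 Å for O2-C5 at the transition state of the substituted carbon at carbon path. Its bond orders give a second pair of figures: C9-C8 stands at 29% of its change in bond order, and O2-C5 stands at 29% of its change in bond order. C9-C8 and O2-C5 are about equally far along at the transition state of the substituted carbon at carbon path.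

Where on the way to the products do these structures stand? The transition state is early in both paths.

How do the two paths stand against each other? The substituted carbon at oxygen path is favoured over the substituted carbon at carbon path, of the paths computed. In numbers, the barrier in electronic energy above the separated molecules at ωB97M-V/def2-TZVP//B3LYP-D3(BJ)/def2-SVP in the gas phase of the substituted carbon at carbon path lies 1.6 kcal/mol above that of the substituted carbon at oxygen path.

What about the two products? The reaction energy in electronic energy between the separate, relaxed molecules of the two sides at ωB97M-V/def2-TZVP//B3LYP-D3(BJ)/def2-SVP in the gas phase on the substituted carbon at oxygen path, -47.3 kcal/mol, and that on the substituted carbon at carbon path, -46.7 kcal/mol, are about the same.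

How does the gap look with the method used for the geometries? The barrier in electronic energy above the separated molecules at B3LYP-D3(BJ)/def2-SVP in the gas phase on the substituted carbon at carbon path, 8.3 kcal/mol, is higher than that on the substituted carbon at oxygen path, 5.7 kcal/mol.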